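`N[C:2](N)=[NH:1].C[C:8](C)=[CH2:5]`

Four atoms carry the whole change: N1 and C2 of `N[C:2](N)=[NH:1]`, C5 and C8 of `C[C:8](C)=[CH2:5]`. At the saddle point these reacting atoms form a ring of four.

Which bonds must change? In the drawn structures N1 and C2 are joined by a double bond, and so are C5 and C8. C2 holds two amino groups besides, and C8 holds two methyl groups. The methylene carbon goes to the amidine carbon, so that C5-C2 forms. The carbon with the methyl groups goes to the imine nitrogen, so that C8-N1 forms. Within each partner, C8-C5 drops to a single bond, and C2-N1 drops to a single bond. The result is `C[C:8]1(C)[NH:1][C:2](N)(N)[CH2:5]1`, a saturated ring of one nitrogen and three carbons.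

How are the energies to be read? The convention comes once, ahead of any value: unless something else is named, an energy here is an electronic energy at B3LYP-D3(BJ)/def2-SVP in the gas phase, and a barrier is counted from the separated molecules.

How high is the climb to this saddle point at the level that found the geometries? The optimised structures yield a 52.1 kcal/mol barrier in electronic energy above the separated molecules at B3LYP-D3(BJ)/def2-SVP in the gas phase.

What does a single point with the neighbouring name give on those structures? The answer is a 59.1 kcal/mol barrier in electronic energy above the separated molecules at B3LYP/def2-SVP//B3LYP-D3(BJ)/def2-SVP in the gas phase. As for the difference, set against B3LYP-D3(BJ)/def2-SVP, B3LYP/def2-SVP//B3LYP-D3(BJ)/def2-SVP raises the barrier, counted from the separated molecules, by 7.0 kcal/mol, both in electronic energy in the gas phase.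

What does the remaining level, with another name for both of its parts, say of this saddle point? In the calculation it comes out as a 53.5 kcal/mol barrier in electronic energy above the separated molecules at ωB97M-V/def2-TZVP//B3LYP-D3(BJ)/def2-SVP in the gas phase. For the shift, set against B3LYP-D3(BJ)/def2-SVP, ωB97M-V/def2-TZVP//B3LYP-D3(BJ)/def2-SVP raises the barrier, counted from the separated molecules, by 1.4 kcal/mol, both in electronic energy in the gas phase.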